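Question: for the fragmentation `N[C:7](=O)[CH2:5][NH:8][N:3]=[O:6]>>[NH:8]=[CH2:5].N[C:7](=O)[N:3]=[O:6]`, how high is the barrier at each level applied to it, and by how much does each other level differ from the level of the geometry?

Answer. The bonds come from the labelled structures. C7-N3 forms. C5-C7 breaks, and N8-N3 breaks. In the reactant `N[C:7](=O)[CH2:5][NH:8][N:3]=[O:6]` the methylene carbon C5 stands between the amide carbon C7 and the nitrogen N8, and N8 carries the nitroso group made of N3 and O6. The nitroso nitrogen N3 therefore changes its partner from N8 to C7, while the amide carbon gives up C5. What remains of the middle of the chain is C5 and N8, and C5-N8 rises to a double bond in the imine `C=N`. The other fragment is `NC(=O)N=O`, in which the amide carbon now bears the nitroso group. At the saddle point four of the five labelled atoms form a ring, and a bond that changes only in its computed order, N3-O6, lies outside it.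

The saddle point and the minima on both sides of it were optimised at B3LYP-D3(BJ)/def2-SVP; the other levels are single points on these structures. What does the climb cost there, and what do the other levels make of it? One convention comes before any energy: barriers are counted from the minimum at the reactant end of the path; unless something else is named they are given in electronic energy, in the gas phase, at B3LYP-D3(BJ)/def2-SVP.

For the geometry's own level the result is a barrier of 68.3 kcal/mol in electronic energy above the minimum at the reactant end of the path at B3LYP-D3(BJ)/def2-SVP in the gas phase. Leaving out the dispersion term yields a barrier of 68.8 kcal/mol in electronic energy above the minimum at the reactant end of the path at B3LYP/def2-SVP//B3LYP-D3(BJ)/def2-SVP in the gas phase. The third level returns a barrier of 72.6 kcal/mol in electronic energy above the minimum at the reactant end of the path at M06-2X/def2-TZVP//B3LYP-D3(BJ)/def2-SVP in the gas phase.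

The reaction energies are taken in the same sequence of levels. The fragmentation comes with a 37.2 kcal/mol reaction energy in electronic energy between the minima at the two ends of the path at B3LYP-D3(BJ)/def2-SVP in the gas phase. Next stands a 35.5 kcal/mol reaction energy in electronic energy between the minima at the two ends of the path at B3LYP/def2-SVP//B3LYP-D3(BJ)/def2-SVP in the gas phase. The third entry is a 35.1 kcal/mol reaction energy in electronic energy between the minima at the two ends of the path at M06-2X/def2-TZVP//B3LYP-D3(BJ)/def2-SVP in the gas phase.

Now the shifts of the barrier against the geometry's own level. Going from B3LYP-D3(BJ)/def2-SVP to B3LYP/def2-SVP//B3LYP-D3(BJ)/def2-SVP, in electronic energy in the gas phase, moves the barrier, counted from the minimum at the reactant end of the path, by 0.5 kcal/mol, which counts as about the same. Going from B3LYP-D3(BJ)/def2-SVP to M06-2X/def2-TZVP//B3LYP-D3(BJ)/def2-SVP, in electronic energy in the gas phase, raises the barrier, counted from the minimum at the reactant end of the path, by 4.3 kcal/mol.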